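The step on the page: `C1N(C(=O)[CH2:9][N:7]2CCNCC2)CCCC1.c12ccccc1C(N(C2=O)[O:6])=O>>C1CN(CCC1)C(=O)[CH:9][N:7]1CCNCC1.c1cccc2C(=O)N([OH:6])C(c12)=O`. The forecaster reasoned that the oxygen radical of the phthalimide oxyl would pull H9 off C9. It pictured C9 as a carbon set between the ring nitrogen N7 and the amide carbonyl. The forecaster argued that the lone pair on N7 and the carbonyl would both steady the carbon radical left behind. It inferred that the breaking bond should be markedly weaker than an ordinary one and weaker than the oxygen-hydrogen bond formed in the hydroxy imide. A polar match should help as well, with the electron-poor oxygen O6 drawing charge from C9 and the N7 lone pair feeding that flow. The acceptor carbonyl should offset this slightly. The forecaster concluded that these effects would give a low intrinsic barrier.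

It assumed that the partners would be appreciably bound to each other before reaction by stacking of the imide on the substrate and perhaps by a contact between the ring amine hydrogen and an imide carbonyl. Some of that binding should be lost when the partners reorganise for a nearly linear transfer. Aligning the N7 lone pair with the breaking bond might cost a little too. The forecaster judged that these costs would keep the barrier from vanishing. For the transition state the forecaster pictured a fairly symmetric transfer between the two heavy atoms. It expected C9-H9 to be clearly stretched and H9-O6 to be slightly longer than C9-H9.

The drawing shows a hydrogen atom transfer to the phthalimide N-oxyl radical. OrbMol v2 (a neural network potential) provided both energies and geometries. The potential was trained to match ωB97M-V with def2-TZVPD. A small network taught on like steps at the potential's target DFT level adjusted the electronic energies and left the geometries unchanged. For what comes next, the zero is the two partners' complex, in gas-phase electronic energy. The calculation arrives at a barrier that comes to 10.5 kcal/mol. The blind guess of 8.5 kcal/mol for the barrier lies 2.0 kcal/mol under the calculated value. The balance of the step is a -9.6 kcal/mol reaction energy from start to end of the path, where the products stay together as one complex. The start is one located arrangement of the partners, in one conformer, which need not be the lowest.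

The carbon side comes next: the reactant has C9-H9 at 1.10 Å at the start of the path, and the saddle point has a C9-H9 separation of 1.18 Å in the transition state. The forecast of 1.26 Å for C9-H9 is 0.08 Å longer than the calculated value. Beside these, the reactant shows C9-N7 at 1.44 Å at the reactant end of the path, the saddle point a C9-N7 distance of 1.40 Å at the saddle point and the product a C9-N7 distance of 1.37 Å at the path's product end. On the oxygen side, the product has H9-O6 at 0.98 Å in the path's last minimum, and the saddle point has H9-O6 at 1.55 Å at the saddle point. The guess of 1.29 Å for H9-O6 is 0.26 Å shorter than the calculated value. Electronic energies hold no zero-point energy, and a hydrogen moves in this step. A hydrogen bond that is not drawn joins the former H9 to N7 at the end. The saddle point lies below the separated partners.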